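A: Two paths leave the same ring, `O=[C:6]1[CH2:1][CH:4]=[C:5](c2ncco2)[C@H:2](c2ccccc2)[O:8]1`, and both give off carbon dioxide. They differ in the diene they end in: the E-alkene path gives `C=C/C(=C\c1ccccc1)c1ncco1` and the Z-alkene path gives `C=C/C(=C/c1ccccc1)c1ncco1`.

B: Read the ring for me first. What does it hold?

A: The ring as drawn has six members. Going round it: O8, the carbonyl carbon C6, the methylene carbon C1, then C4, C5 and C2. C5 carries the oxazole ring and C2 carries the phenyl group.

B: And what has to change on the way out?

A: The E-alkene path in full is `O=[C:6]1[CH2:1][CH:4]=[C:5](c2ncco2)[C@H:2](c2ccccc2)[O:8]1>>O=[C:6]=[O:8].c1ccc(/[CH:2]=[C:5](/c2ncco2)[CH:4]=[CH2:1])cc1`. C1-C6 breaks and C2-O8 breaks. O8-C6 rises to a double bond in the carbon dioxide that leaves. In the four-carbon chain that stays behind, C1-C4 rises to a double bond, C5-C2 rises to a double bond, and C4-C5 drops to a single bond.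

B: Does the Z-alkene path have a list of its own?

A: The list is the same on both paths. The fork lies in the geometry of the double bond between C5 and C2, with the phenyl group on one end and the oxazole ring and the vinyl group on the other. That geometry gives each path its name.

B: Then three things are open. Which breaking bond has come further at each transition state, how high is each barrier above the shared reactant, and what separates the two saddle points?

A: Start with the bonds. Bond orders are Wiberg bond orders in the IAO basis, at B3LYP-D3(BJ)/def2-SVP. C1-C6 has covered 39% of the way to its product bond order at the E-alkene transition state, and at the E-alkene transition state, C1-C6 is less advanced than C2-O8.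

B: And on the other path?

A: C1-C6 has covered 34% of the way to its product bond order at the Z-alkene transition state, and at the Z-alkene transition state, C1-C6 is less advanced than C2-O8.

B: How evenly do the two breaking bonds share the change?

A: The calculation has a synchronicity of 0.69 at the E-alkene transition state, beside a synchronicity of 0.64 at the Z-alkene transition state. As for the place on the path, the transition state is central in both paths.

B: Now the heights. What is the zero?

A: Unless something else is named, an energy here is an electronic energy at ωB97M-V/def2-TZVP on geometries from B3LYP-D3(BJ)/def2-SVP in the gas phase, and a barrier is counted from the reactant at its lowest located minimum. Both paths start from that one reactant, and in the calculation from the E-alkene path to the Z-alkene path the barrier in electronic energy above the reactant at its lowest located minimum at ωB97M-V/def2-TZVP//B3LYP-D3(BJ)/def2-SVP in the gas phase goes down by 4.0 kcal/mol, from 46.9 kcal/mol to 42.9 kcal/mol.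

B: What does that mean between the two paths?

A: The Z-alkene path is favoured over the E-alkene path, of the paths computed.

B: What about the two ends of the reaction? Do the dienes with carbon dioxide stand apart?

A: The reaction energy in electronic energy between the separate, relaxed molecules of the two sides at ωB97M-V/def2-TZVP//B3LYP-D3(BJ)/def2-SVP in the gas phase on the E-alkene path, 5.0 kcal/mol, and that on the Z-alkene path, 5.2 kcal/mol, are about the same.

B: And the shares of change in bond order at the saddle points?

A: The two paths are about the same in the mean share of their change in bond order that the two breaking bonds have made and the share of its change in bond order that C2-O8 has made, all at the transition state.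

B: One more comparison: what do the barriers look like from the geometry calculation itself?

A: The barrier in electronic energy above the reactant at its lowest located minimum at B3LYP-D3(BJ)/def2-SVP in the gas phase on the E-alkene path, 39.5 kcal/mol, is higher than that on the Z-alkene path, 36.6 kcal/mol.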